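How does this beta-lactam come apart into two molecules, and what does the step cost?

Start with the drawing: `C[N:3]1[C:5](=O)[CH2:4][C@:9]1(C)c1ccc(F)cc1>>C[N:3]=[C:5]=O.C[C:9](c1ccc(F)cc1)=[CH2:4]`. The left-hand molecule holds a four-membered ring. N3 carries a methyl group, C5 carries the carbonyl oxygen, C4 is a methylene carbon with two hydrogens, and C9 carries a methyl group and a fluorophenyl ring. The step drawn here, read from left to right, is a [2+2] cycloreversion of a beta-lactam to an alkene and an isocyanate.

Two bonds must break, C4-C5 and C9-N3. On the right, C4-C9 rises to a double bond in the alkene, and N3-C5 rises to a double bond in the isocyanate. Both breaking bonds lie in the ring, on opposite sides of it. Do they lengthen evenly on the way to the saddle point, or does one run ahead of the other?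

Begin with the optimised reactant, which has C4-C5 at 1.54 Å at the reactant end of the path and C9-N3 at 1.48 Å. The saddle point, with a single imaginary frequency of 90i cm-1, has C4-C5 at 1.64 Å and C9-N3 at 2.59 Å at the transition state.

Now for bond orders. Charges are IAO charges and bond orders are Wiberg bond orders in the IAO basis, at B3LYP-D3(BJ)/def2-SVP. How far has each bond travelled? The bond order of C9-N3 at the transition state, 0.14, is smaller than that of C4-C5, 0.73. C4-C5 has covered 21% of the way to its product bond order at the transition state, while C9-N3 has covered 85% of the way to its product bond order. Which bond is ahead, then? At the transition state, C4-C5 is less advanced than C9-N3. For the pair, on average the two breaking bonds stand at 53% of their change in bond order at the transition state, and the calculation reports a synchronicity of 0.40 at the transition state. Where does that put the saddle point between reactant and product? The saddle point is central.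

Next, the two ends of C9-N3: does the charge on either end change? The nitrogen end has N3 with a charge of -0.20 e at the reactant end of the path and then N3 with a charge of -0.42 e at the transition state. The carbon end, meanwhile, shows C9 with a charge of 0.14 e at the reactant end of the path and then C9 with a charge of 0.19 e at the transition state.

Only now comes the climb. How high is it? What follows is electronic energy at ωB97M-V/def2-TZVP on geometries from B3LYP-D3(BJ)/def2-SVP in the gas phase, with each barrier counted from the minimum at the reactant end of the path, wherever nothing else is named. The step needs a 50.1 kcal/mol barrier above the minimum at the reactant end of the path, in electronic energy at ωB97M-V/def2-TZVP//B3LYP-D3(BJ)/def2-SVP in the gas phase. And where does the path end? It closes with a reaction energy that comes to 13.3 kcal/mol between the minima at the two ends of the path, in electronic energy at ωB97M-V/def2-TZVP//B3LYP-D3(BJ)/def2-SVP in the gas phase.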